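`COC(=O)C[C:2]#[N+:9][S-:8].C[C:3](CC#N)=[CH2:5]>>COC(=O)C[C:2]1=[N:9][S:8][C@@:3](C)(CC#N)[CH2:5]1`

`CCC[C:2]#[N+:9][S-:8].C[C:3](CC#N)=[CH2:5]>>CCC[C:2]1=[N:9][S:8][C@@:3](C)(CC#N)[CH2:5]1`

One class holds both reactions shown: taken from left to right as drawn, either one is a 1,3-dipolar cycloaddition of a nitrile sulfide to an alkene.

The single change between the two drawings is the group on C2. The (methoxycarbonyl)methyl member has a methylene there, and that methylene bears the methyl ester; the propyl member has an unbranched chain of three carbons there.

Left-hand side of each reaction: two separate molecules. One is the nitrile sulfide, with C2 triply bonded to N9, a positive formal charge on N9 and a negative one on S8. The other is the alkene, with C3 doubly bonded to the terminal carbon C5; C3 bears a methyl group and a cyanomethyl group.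

Right-hand side of each reaction: one neutral molecule containing a five-membered ring. Going round that ring: C2, N9, S8, C3, C5.

Two bonds form, C2-C5 and S8-C3. C5-C3 drops to a single bond. C2-N9 is drawn triple on the left and double on the right. The formal charges on N9 and S8 are gone.

The changed group sits directly on C2, an atom whose bonds change. On the left, C2 is the nitrile sulfide carbon; on the right, it is the ring carbon joined to C5 and doubly bonded to N9. In the (methoxycarbonyl)methyl member, the linking methylene separates C2 from the ester carbon.

A difference of 1.0 kcal/mol or less is too close to call; above that, the lower reaction energy is the more negative or less positive one; the structures of reactants and products were optimised once, at B3LYP-D3(BJ)/def2-SVP, and both levels use them; a reaction energy is, for both members, the difference between the separate, relaxed molecules of the two sides, left-hand side subtracted from right-hand side; neither the kind of energy nor the medium changes: each number is an electronic reaction energy in the gas phase.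

For the reaction energy at B3LYP-D3(BJ)/def2-SVP the calculation returns -49.7 kcal/mol for the (methoxycarbonyl)methyl member and -44.5 kcal/mol for the propyl member, so that the (methoxycarbonyl)methyl member lies 5.2 kcal/mol lower.

The reaction energies at ωB97M-V/def2-TZVP are -56.5 kcal/mol (the (methoxycarbonyl)methyl member) and -50.7 kcal/mol (the propyl member): a difference of 5.8 kcal/mol, and the (methoxycarbonyl)methyl member lies lower.

The difference, the propyl member's reaction energy less the (methoxycarbonyl)methyl member's, is itself a reaction energy: that of a formal exchange, the propyl member's reaction run forwards and the (methoxycarbonyl)methyl member's run backwards.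

Between B3LYP-D3(BJ)/def2-SVP and ωB97M-V/def2-TZVP the shifts in reaction energy are -6.8 kcal/mol for the (methoxycarbonyl)methyl member, -6.2 kcal/mol for the propyl member; with its sign, the difference is +5.2 kcal/mol before and +5.8 kcal/mol after the change, 0.6 kcal/mol apart.

In this class, where 1,131 pairs of 621 reactions are counted, by size, reaction energies shift by 7.4 kcal/mol in the median and differences change by 0.5 kcal/mol; eight in ten differences change by no more than 1.1 kcal/mol; for the 879 pairs that can be ranked at B3LYP-D3(BJ)/def2-SVP, the ranking at ωB97M-V/def2-TZVP is the same in 798, reversed in none and too close to call in 81; this pair was itself counted.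

If the pair is a new one of this class, the difference at ωB97M-V/def2-TZVP can be put equal to the one at B3LYP-D3(BJ)/def2-SVP, a rule that is off by 1.1 kcal/mol or less eight times out of ten; of the 879 ranked pairs the ranking survives in 798; one reaction energy alone shifts by 7.4 kcal/mol in the median, at least double the 0.5 kcal/mol of a difference; what is measured is the change of level, not the error of either level.

The rule, applied to this pair, misses by 0.6 kcal/mol, within the 1.1 kcal/mol allowed; the (methoxycarbonyl)methyl member stays the lower member, at B3LYP-D3(BJ)/def2-SVP and at ωB97M-V/def2-TZVP.

How often such an estimate holds was counted on some computed cases of the class; for further cases it may hold less often.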